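Notes to self, one swap on one step. Reading the reacting atoms off the drawing: in `Cl[C:5]#[N+:1][N-:6]c1ccccc1` a chlorine sits on C5, a phenyl ring sits on N6, and N1 stands between them and carries no group. The partner `Clc1cccc([C:8]#[N:3])c1` has a chlorophenyl ring on C8 and nothing on N3. The comparison molecule `c1ccc([N-:6][N+:1]#[CH:5])cc1` has a hydrogen on C5, is otherwise the same, and meets the same partner.

Drawn whole, the chloro reaction is `Cl[C:5]#[N+:1][N-:6]c1ccccc1.Clc1cccc([C:8]#[N:3])c1>>Clc1cccc(-[c:8]2[n:6](-c3ccccc3)[n:1][c:5](Cl)[n:3]2)c1`. C5-N3 forms and N6-C8 forms, and the product carries a new ring of five atoms: C5, N1, N6, C8 and N3. The swap sits right on C5, an atom that gains a bond. N6, at the other end of the chain, gains a bond too and carries the same phenyl ring in both members.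

Two things are open. How high is the barrier in each member? And what happens at the two new bonds, the one on the changed atom and the one at the far end of the chain?

A word on the energies: the setting, unless another is named: electronic energy, ωB97M-V/def2-TZVP//B3LYP-D3(BJ)/def2-SVP, the gas phase, with a barrier measured from the separated molecules. On the barrier itself, from the hydrogen member to the chloro member the barrier in electronic energy above the separated molecules at ωB97M-V/def2-TZVP//B3LYP-D3(BJ)/def2-SVP in the gas phase goes down by 1.9 kcal/mol, from 7.6 kcal/mol to 5.7 kcal/mol.

Now the two saddle points, one member beside the other. The charges are IAO charges and the bond orders are of Wiberg's kind, in the IAO basis, at B3LYP-D3(BJ)/def2-SVP. The chlorine stands on C5. The bond to open with is C5-N3, the one that C5 itself makes to the partner. How long is it next to N6-C8 in the hydrogen member? N6-C8 at the transition state of the hydrogen member, 2.41 Å, is longer than C5-N3, 2.06 Å. And in the chloro member? C5-N3 at the transition state of the chloro member, 2.09 Å, is shorter than N6-C8, 2.41 Å.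

Next the far end of the chain and the partner's two reacting atoms, side by side across the members. The two members are about the same in the N6-C8 distance, the charge on N6, the charge on N3 and the charge on C8, all at the transition state. What about C5, the atom that carries the swap? The charge on C5 at the transition state of the chloro member, 0.03 e, is more positive than that at the transition state of the hydrogen member, -0.03 e. How far along the path do the saddle points sit? The transition state is early in both members.

Where does the step end, once the ring is closed and the product has relaxed? The reaction energy in electronic energy between the separate, relaxed molecules of the two sides at ωB97M-V/def2-TZVP//B3LYP-D3(BJ)/def2-SVP in the gas phase for the hydrogen member, -83.0 kcal/mol, is higher than that for the chloro member, -88.8 kcal/mol.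

One more pair of barriers to set beside the opening pair, from the method that gave the geometries. The barrier in electronic energy above the separated molecules at B3LYP-D3(BJ)/def2-SVP in the gas phase for the hydrogen member, 3.1 kcal/mol, is higher than that for the chloro member, 0.7 kcal/mol.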